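One group is exchanged and nothing else. In `C[CH:2](C)[C:5](C)([OH:9])OO` the carbon C5 carries a hydroperoxy group; in `CC(C)C(C)(N)O` the same carbon carries an amino group. The written reaction is `C[C:5](OO)([OH:9])[CH:2](C)C>>C[C:5](OO)=[O:9].C[CH2:2]C` for the hydroperoxy member and `C[C:5](N)([OH:9])[CH:2](C)C>>C[C:5](N)=[O:9].C[CH2:2]C` for the amino member. C5 is itself a reacting atom: C2-C5 breaks, H9-O9 breaks, C2-H9 forms, and the reacting atoms make a ring of four at the transition state. The products are propane and a carbonyl compound that keeps the varied group on C5.

What has to be known before anything is claimed? How high is each barrier? How long is each changing bond at the saddle point? What charge sits on C2 there?

An energy needs its convention: the level is B3LYP-D3/TZVP in the gas phase and the energies are given in electronic energy, unless something else is named; a barrier is counted from the reactant as the data set optimised it on its own. The energies are the RGD1 data set's own, at B3LYP-D3/TZVP; the set assigned each saddle point to its reaction with a trained classifier and reports no path followed from any of them at a DFT level; bond orders and charges are ours, at B3LYP-D3(BJ)/def2-SVP on the data set's geometries. With that fixed, going from the amino member to the hydroperoxy member raises the barrier in electronic energy at B3LYP-D3/TZVP in the gas phase (above the reactant as the data set optimised it on its own) by 6.2 kcal/mol, from 72.0 kcal/mol to 78.2 kcal/mol.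

The varied group stands on C5. The bond to ask about next is the carbon-carbon bond at that atom. In the optimised saddle points, C5-C2 at the transition state of the amino member, 2.27 Å, is longer than C2-C5 at the transition state of the hydroperoxy member, 2.02 Å. How far along is it within each member? For that one definition is needed: charges are IAO charges and bond orders are Wiberg bond orders in the IAO basis, at B3LYP-D3(BJ)/def2-SVP on the data set's geometries. For the hydroperoxy member, C2-C5 is further along than C2-H9 at the transition state of the hydroperoxy member, and at the transition state of the hydroperoxy member, H9-O9 is further along than C2-H9. For the amino member, at the transition state of the amino member, C5-C2 is further along than C2-H9, and at the transition state of the amino member, O9-H9 is less advanced than C5-C2.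

Next comes the hydrogen H9, held between O9 and C2. On the oxygen side, H9-O9 at the transition state of the hydroperoxy member, 1.27 Å, is longer than O9-H9 at the transition state of the amino member, 1.18 Å. On the carbon side, C2-H9 at the transition state of the amino member, 1.53 Å, is longer than that bond at the transition state of the hydroperoxy member, 1.43 Å.

Where does the saddle point stand between the two sides? The computed answer is that the transition state is central in both members. And the product side itself? Here the reaction energy in electronic energy at B3LYP-D3/TZVP in the gas phase (between the molecules of the two sides, each as the data set optimised it on its own) for the amino member, -9.0 kcal/mol, is lower than that for the hydroperoxy member, -2.8 kcal/mol.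

The charges remain. For two of the ring atoms the finding is that the two members are about the same in the charge on O9 and the charge on C5, all at the transition state. On the carbon that takes up H9, the charge on C2 at the transition state of the hydroperoxy member, -0.24 e, is more positive than that at the transition state of the amino member, -0.35 e.

Does the charge on C2 go along with the barrier in this pair?

In this pair the lower barrier in electronic energy at B3LYP-D3/TZVP in the gas phase goes with the more negative charge on C2 at the transition state.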